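The question is which bonds change between the two molecules of this step, and what barrier the calculation gives for it. As drawn, `C[C:1](=[O:4])[CH:10]=[C:5]=[O:6]` carries a methyl group on the carbonyl carbon C1, whose oxygen is O4; next to C1 stands C10, which bears one hydrogen, and C10 is doubly bonded to the ketene carbon C5, which is doubly bonded in turn to O6. In `C[C:8](CCC#N)=[O:7]` the carbonyl carbon C8, with its oxygen O7, bears a methyl group and a chain of two methylene groups that ends in the cyano group. The reaction as drawn is `C[C:1](=[O:4])[CH:10]=[C:5]=[O:6].C[C:8](CCC#N)=[O:7]>>C[C:1]1=[CH:10][C:5](=[O:6])[O:7][C@@:8](C)(CCC#N)[O:4]1`. The step drawn here, read from left to right, is a [4+2] cycloaddition of an alpha-oxoketene with a carbonyl compound to a 1,3-dioxin-4-one. The oxoketene offers four atoms in a row, O4, C1, C10 and C5, and the ketone offers its carbonyl pair, C8 and O7. Two bonds form: O4-C8 joins the oxygen on C1 to the carbonyl carbon of the ketone, and C5-O7 joins the ketene carbon to the oxygen of the ketone. Three drawn double bonds drop to single bonds: O4-C1, C10-C5 and C8-O7. C1-C10, a single bond in the oxoketene, rises to a double bond. C5-O6 is drawn as a double bond on both sides. New in the product is a six-membered ring, with O4 and O7 both on C8, which also carries its methyl group and the cyano chain and is drawn with a defined configuration. C1 keeps its methyl group, C10 keeps its hydrogen, and C5 now bears O7 beside its carbonyl oxygen O6. Gas phase, electronic energies, barriers from the complex of the two partners; the geometries come from B3LYP-D3(BJ)/def2-SVP. Counted from the separated molecules this step's barrier at B3LYP-D3(BJ)/def2-SVP is negative, -2.0 kcal/mol: the two first bind to a complex 9.7 kcal/mol below them, and the saddle point still lies below where they started; so the barriers here count from that complex. The depth of the complex is no sharp number here: in a double-zeta basis close partners borrow each other's basis functions, and that lowers both the complex and the transition state by a few kcal/mol against the separated molecules. This step's barrier reads 7.7 kcal/mol at B3LYP-D3(BJ)/def2-SVP and 11.0 kcal/mol at ωB97M-V/def2-TZVP, a move by +3.3 kcal/mol. For that change the class's median is +3.2 kcal/mol over 248 steps computed alike; eight of ten lie between +2.1 kcal/mol and +3.8 kcal/mol; this step lies inside that span. Add the class's median to a barrier at B3LYP-D3(BJ)/def2-SVP: in eight of ten or more of these steps the sum lay within 1.1 kcal/mol of the barrier at ωB97M-V/def2-TZVP; on a next step of the class allow for as much. This step's own sum, 10.9 kcal/mol, misses its barrier at ωB97M-V/def2-TZVP by 0.1 kcal/mol: within the allowance; without the median added the miss is 3.3 kcal/mol; this step is one of the 248 steps counted.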